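On seeing `C(Nc1ccc(Nc2c3cnn(C)c3[n:8]cn2)cc1)(c1ccco1)=O.[CH2:4](C=C)[Br:7]>>C([CH2:4][n+:8]1c2n(C)ncc2c(nc1)Nc1ccc(NC(c2ccco2)=O)cc1)=C.[Br-:7]` the forecaster thought of the in-plane lone pair on N8 attacking C4 from the back and displacing bromide in one concerted step.

What happens here is an SN2 attack on an alkyl halide by the ring nitrogen of a pyridine-type heteroarene.

The substrate is `Cn1c2[n:8]cnc(c2cn1)Nc1ccc(cc1)NC(c1ccco1)=O` and the allyl bromide is `C=C[CH2:4][Br:7]`. Two bonds change: N8-C4 forms and C4-Br7 breaks. Two neutral molecules on the left become a cation and a bromide anion on the right.

What should the transition state look like? The forecaster reasoned that charge would separate with nothing at hand to stabilise it. It concluded that the transition state should be late and strongly polar, with bromide well away from C4.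

How high should the barrier be? The forecaster thought the neighbouring vinyl group should help at C4, and it expected the weak carbon-bromine bond to help as well. It judged N8 only a moderate nucleophile, since the fused pyrazole should withdraw some density. It expected the anilino substituent to donate through the ring and offset part of that. It assumed a further free-energy cost for bringing two molecules together at standard pressure.

And the two changing bonds? The forecaster argued that a late transition state should have C4-Br7 stretched well beyond its normal length. It pictured N8-C4 as close to a full bond but clearly longer than its final value.

What comes out for the height?

The neural network potential OrbMol v2 yielded both geometries and energies.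

Barriers start from the separated molecules, in gas-phase free energy (low modes treated after Grimme, 298 K, 1 atm), unless said otherwise. The calculation assigns the step a 43.1 kcal/mol barrier, and the blind forecast of 29.0 kcal/mol for the barrier lay 14.1 kcal/mol too low. The barrier belongs to one starting conformer.

The arrangement around C4 comes next. The computed structure shows N8-C4-Br7 at 162° at the transition state.

Now the charge and the bonds. Wiberg bond orders and charges are those of GFN2-xTB. Of the two molecules, the substrate has given up charge at the transition state, and the allyl bromide has taken up charge at the transition state. The two changing bonds appear with N8-C4 with a bond order of 0.37 in the transition structure and C4-Br7 with a bond order of 0.42.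

What of the bond to bromine? Here the calculation shows C4-Br7 of length 1.96 Å at the reactant end of the path and C4-Br7 measuring 2.59 Å in the transition structure. The guess of 2.52 Å for C4-Br7 came out 0.07 Å too short.

One length question remains, that of the new bond to nitrogen. The computed structures show N8-C4 at 1.48 Å at the product end of the path and N8-C4 measuring 1.94 Å at the transition state. The forecast of 2.05 Å for N8-C4 was 0.11 Å too long. The potential was built to copy ωB97M-V with def2-TZVPD.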